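Student: how close does a forecast made from the bare structures come to what the calculation finds for this step?

Tutor: Let us go through it slowly. The forecaster could see this reaction: `c1cc2c(n[c:9](c(c2)[C@H](c2sccc2)OCc2cc(no2)-c2ccc(C)cc2)[Cl:1])cc1.c1[n-:7]ccc1>>c1cccc2c1cc([C@H](c1sccc1)OCc1cc(-c3ccc(cc3)C)no1)[c:9](-[n:7]1cccc1)n2.[Cl-:1]`. It could also see the bonds that change, the level and the medium, and it could see no number of the calculation. As drawn, the step is an attack by an anion at a halogen-bearing aromatic carbon. In the drawn substrate, C9 is a ring carbon bonded to the ring nitrogen, and it bears Cl1. The pyrrolide carries its formal negative charge on N7. C9-N7 forms and C9-Cl1 breaks. A word on terms: the charges and the Wiberg bond orders were computed with GFN2-xTB.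

Now the forecaster's reasoning. The forecaster reasoned that the ring nitrogen would take up negative charge as N7 adds. It expected the ether group on the carbon next to C9 to hinder the approach of the pyrrolide. The forecaster thought the pyrrolide would be a poor nucleophile because its charge would be spread over its ring. It also expected the anion to sit against polarised hydrogens of the substrate. The forecaster reasoned that both points would raise the barrier even in the gas phase. It expected a barrier above what a strongly basic anion would need and below that of an unactivated aryl chloride. The forecaster argued that a weak nucleophile would put the transition state fairly late in bond formation. It expected C9-N7 to be clearly longer than a normal single bond. It expected C9-Cl1 to be stretched noticeably beyond its normal length because chloride departure would have begun in a single concerted event.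

Now to the calculation. OrbMol v2 (a neural network potential) provided geometries and energies. Barriers start from the complex of both partners, in gas-phase electronic energy.

How high is the step? The calculation yields a 12.4 kcal/mol barrier. The blind forecast of 17.0 kcal/mol for the barrier was 4.6 kcal/mol too high. The reaction as drawn carries a -34.2 kcal/mol reaction energy, between the path's two minima, where the products remain together as one complex. Only one starting conformer and arrangement of the partners was followed.

How far have the two bonds come at the saddle point? The optimised structure shows a bond order of 0.44 for C9-N7 at the saddle point and a bond order of 0.87 for C9-Cl1.

Now the distances. On the nitrogen side, the calculation yields a C9-N7 separation of 1.41 Å at the end of the path and a C9-N7 distance of 1.93 Å in the transition structure. The forecast of 1.85 Å for C9-N7 came out 0.08 Å too short. The chlorine side shows C9-Cl1 measuring 1.74 Å at the reactant end of the path and a C9-Cl1 distance of 1.81 Å at the transition state. The forecast of 2.10 Å for C9-Cl1 came out 0.29 Å too long. The potential was built to copy ωB97M-V/def2-TZVPD. A shift fitted to DFT on similar steps lowered the energy of the saddle point by three tenths of a kcal/mol.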